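Notes to self, starting from the drawings. One molecule is `COc1ccc([C:7]#[N+:9][CH2-:2])cc1`: C7 carries a methoxyphenyl ring and is triple-bonded to N9, N9 has the formal plus charge, and C2 is a methylene end with the formal minus charge. The other is `FC(F)(F)[CH:3]=[CH2:8]`: C3 carries the trifluoromethyl group and C8 is a plain methylene end. C7 and C2 have to find the two alkene carbons, and there are two ways to pair them. On the substituted carbon at unsubstituted carbon path, C7-C8 forms and C2-C3 forms, giving `COc1ccc([C:7]2=[N:9][CH2:2][C@H:3](C(F)(F)F)[CH2:8]2)cc1`. On the substituted carbon at substituted carbon path, C7-C3 forms and C2-C8 forms, giving `COc1ccc([C:7]2=[N:9][CH2:2][CH2:8][C@H:3]2C(F)(F)F)cc1`. On both paths C3-C8 drops to a single bond and C7-N9 drops to a double bond. Both products are five-membered rings as drawn.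

The forecaster reasoned that C2 would be the nucleophilic end and that C7 would be the electrophilic one, which is probably mistaken, since the nucleophilic end of such a nitrile ylide is usually the nitrile carbon, here C7. The forecaster thought that the methoxyphenyl group on C7 would push density toward C2. The forecaster reasoned that the trifluoromethyl group should lower the empty orbital of the alkene and concentrate it at C8. From that premise about C2, the forecaster argued that the large lobes should meet at C2 and C8 and that C7 would then close onto C3. The forecaster expected that the substituted carbon at substituted carbon path would have the lower barrier.

What follows is electronic energy at ωB97M-V/def2-TZVP on geometries from B3LYP-D3(BJ)/def2-SVP in the gas phase wherever nothing else is named, with each barrier counted from the separated molecules. The blind forecast that the substituted carbon at substituted carbon path would have the lower barrier does not hold: the barrier in electronic energy above the separated molecules at ωB97M-V/def2-TZVP//B3LYP-D3(BJ)/def2-SVP in the gas phase on the substituted carbon at substituted carbon path, 1.0 kcal/mol, and that on the substituted carbon at unsubstituted carbon path, 0.4 kcal/mol, are about the same.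

Next, the geometry of each saddle point. The bond orders are of Wiberg's kind, in the IAO basis, at B3LYP-D3(BJ)/def2-SVP. Take the substituted carbon at unsubstituted carbon path, where C7 meets C8 and C2 meets C3. C7-C8 at the transition state of the substituted carbon at unsubstituted carbon path, 2.41 Å, is shorter than C2-C3, 2.64 Å. Bond orders add to this: C7-C8 has covered 22% of the way to its product bond order at the transition state of the substituted carbon at unsubstituted carbon path, and C2-C3 has covered 17% of the way to its product bond order. At the transition state of the substituted carbon at unsubstituted carbon path, C7-C8 and C2-C3 are about equally far along.

Now the substituted carbon at substituted carbon path, where the pairing is swapped. C2-C8 at the transition state of the substituted carbon at substituted carbon path, 2.44 Å, is shorter than C7-C3, 2.52 Å. Again the bond orders: C2-C8 has covered 22% of the way to its product bond order at the transition state of the substituted carbon at substituted carbon path, and C7-C3 has covered 18% of the way to its product bond order. C2-C8 and C7-C3 are about equally far along at the transition state of the substituted carbon at substituted carbon path.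

One statement covers both saddle points: the transition state is early in both paths.

Now the two barriers side by side: the barrier in electronic energy above the separated molecules at ωB97M-V/def2-TZVP//B3LYP-D3(BJ)/def2-SVP in the gas phase of the substituted carbon at unsubstituted carbon path and that of the substituted carbon at substituted carbon path lie 0.6 kcal/mol apart, which counts as about the same. The substituted carbon at unsubstituted carbon path and the substituted carbon at substituted carbon path lie too close to name a winner. For the level behind the geometries, the barrier in electronic energy above the separated molecules at B3LYP-D3(BJ)/def2-SVP in the gas phase on the substituted carbon at substituted carbon path, -2.9 kcal/mol, and that on the substituted carbon at unsubstituted carbon path, -3.0 kcal/mol, are about the same. Turning to the two ring products, the reaction energy in electronic energy between the separate, relaxed molecules of the two sides at ωB97M-V/def2-TZVP//B3LYP-D3(BJ)/def2-SVP in the gas phase on the substituted carbon at substituted carbon path, -79.1 kcal/mol, is higher than that on the substituted carbon at unsubstituted carbon path, -81.6 kcal/mol.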